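`CC(=O)[C:3]#[N+:5][O-:7].CC(C)[C:4]#[C:2]C`

Five atoms make up the ring in which the bonds change: C3, N5 and O7 of one partner, C4 and C2 of the other. The reaction as drawn is `CC(=O)[C:3]#[N+:5][O-:7].CC(C)[C:4]#[C:2]C>>CC(=O)[c:3]1[n:5][o:7][c:4](C(C)C)[c:2]1C`. The step drawn here, read from left to right, is a 1,3-dipolar cycloaddition of a nitrile oxide to an alkyne.

In the nitrile oxide `CC(=O)[C:3]#[N+:5][O-:7]`, C3 carries the acetyl group and is joined by a triple bond to N5. N5 bears a formal positive charge, and O7, bound to N5, bears a formal negative charge. In the alkyne `CC(C)[C:4]#[C:2]C`, a triple bond joins C4, which carries the isopropyl group, to C2, which carries the methyl group. The drawn product `CC(=O)[c:3]1[n:5][o:7][c:4](C(C)C)[c:2]1C` keeps each of these groups on its atom, and its ring runs C3, N5, O7, C4, C2 and back to C3. Two bonds form: C3-C2 joins the acetyl-bearing carbon to the methyl-bearing carbon, and O7-C4 joins the oxygen to the isopropyl-bearing carbon. C3 and O7 are the two ends of the chain through N5, and C2 and C4 are neighbours, so the two new bonds close a ring. No atom leaves, and every atom of the two partners stands in the product.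

The path now runs from the reactant end to the product end. What follows is electronic energy at B3LYP-D3(BJ)/def2-SVP in the gas phase wherever nothing else is named, with each barrier counted from the complex of the two partners. By bond order is meant the Wiberg bond order in the IAO basis.

Where does the transition state lie? The transition state comes at 20% of the stretch of the path in which the bonds change. The bonds to look at there are C3-C2 and O7-C4: at 20% of the stretch of the path in which the bonds change the electronic energy at B3LYP-D3(BJ)/def2-SVP in the gas phase is 15.2 kcal/mol above the complex of the two partners, with C3-C2 at 2.28 Å (bond order 0.24), O7-C4 at 2.46 Å (0.15).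

How high is the barrier at this saddle point? The calculation gives a 15.2 kcal/mol barrier in electronic energy above the complex of the two partners at B3LYP-D3(BJ)/def2-SVP in the gas phase. Beside it stands a 17.6 kcal/mol barrier in electronic energy above the complex of the two partners at ωB97M-V/def2-TZVP//B3LYP-D3(BJ)/def2-SVP in the gas phase.

How far have the two forming bonds come at the transition state? The two forming bonds have made 17% of their change in bond order at the transition state, on average: by that measure (under 40% early, over 60% late) it is early; where it lies on the way, in per cent of the stretch, is another measure.

Do C3-C2 and O7-C4 change together or one after the other? Along the path O7-C4 lags behind C3-C2. At which points of the stretch is each bond half changed? C3-C2 is half changed at 42% of the stretch of the path in which the bonds change, and O7-C4 is half changed at 59% of that stretch. Along the path the bonds change in one stage.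

Next, the atoms to look at are again C3 and C2, with O7 and C4: at 74% of the stretch of the path in which the bonds change the electronic energy at B3LYP-D3(BJ)/def2-SVP in the gas phase is 31.6 kcal/mol below the complex of the two partners, with C3-C2 at 1.57 Å (bond order 1.02), O7-C4 at 1.85 Å (0.73). The point at 74% of that stretch is not the path's end: its energy stands 45.0 kcal/mol above the minimum at the product end of the path. The step has a reaction energy in electronic energy between the minima at the two ends of the path at B3LYP-D3(BJ)/def2-SVP in the gas phase that comes to -76.6 kcal/mol.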